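How far along its path does the saddle point lie when this beta-lactam comes apart, and where does that put the step among others of its class?

Let us take it slowly and begin with what sits on the reacting atoms in the drawing: `C[N:4]1[C:7](=O)[CH2:2][C@@H:8]1c1cccc(C#N)c1>>C[N:4]=[C:7]=O.N#Cc1cccc([CH:8]=[CH2:2])c1`. N4 is the ring nitrogen of an amide, and it carries a methyl group. C7 is the carbonyl carbon of that amide, and its oxygen is the one atom on it outside the ring. C2 is a plain methylene, with two hydrogens on it. C8 carries one hydrogen and an aryl ring, and that aryl ring has a cyano group at the position meta to C8. The reactant, `CN1C(=O)C[C@@H]1c1cccc(C#N)c1`, is a single neutral molecule. Its lactam ring has four atoms, one nitrogen and three carbons.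

As drawn, from left to right, this step is a [2+2] cycloreversion of a beta-lactam to an alkene and an isocyanate.

Now walk round the ring, one bond at a time. Two bonds break: C2-C7 and C8-N4. These two share no atom, and each joins one of the two product fragments to the other. The remaining two ring bonds stay in place. C2-C8 rises to a double bond. That pair of carbons leaves as the alkene, `[CH2:2]=[CH:8]c1cccc(C#N)c1`, with the aryl ring still on C8 and the cyano group untouched on that aryl ring. C8 is a stereocentre in the reactant, and in the alkene it is a doubly bonded carbon with one hydrogen and the aryl ring on it. C2 ends as the methylene terminus of the same alkene. N4-C7 rises to a double bond as well. Those two atoms leave as the isocyanate, `C[N:4]=[C:7]=O`, with the methyl group still on N4 and the carbonyl oxygen still on C7. Every atom of the reactant is found again in one of the two products, and both products are neutral, with no formal charge on any atom.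

Counted from the minimum at the reactant end of the path, the energies are electronic, at B3LYP-D3(BJ)/def2-SVP in the gas phase; how far a bond has come is measured by the share made of its change in Wiberg bond order from end to end of the path. This step's barrier is 49.9 kcal/mol and its reaction energy +10.4 kcal/mol. The saddle point in numbers: C2-C7 1.68 Å (bond order 0.68) and C8-N4 2.52 Å (bond order 0.18). 55%: so far, on the mean, the two breaking bonds have come at the saddle point; over 34 steps of the class, computed alike, the median is 66%, and the middle eight tenths run from 55% to 66%: this step lies at the lower edge of that span. Halved at the median of their reaction energies, +13.8 kcal/mol, these steps show a median of 62% at the saddle points of the less uphill half and of 66% in the other half: in this class the two halves do not part clearly; this step is of the less uphill half. Three classes, computed alike and ordered by their median reaction energies, each with that median and, behind it, the median of how far the bonds have come at its saddle points: a 1,3-dipolar cycloaddition of an azomethine imine to an alkyne, 57 steps: -58.7 kcal/mol, 24%; a loss of carbon dioxide from a beta-lactone ([2+2] cycloreversion to an alkene), 142 steps: -14.7 kcal/mol, 59%; this step's class, 34 steps: +13.8 kcal/mol, 66%. Over the steps of this step's class the bond in C2-C7's place is the further along at the saddle point in 0 of every 100, the one in C8-N4's place in 94; in 6 the two are level or no call can be made; in this step C8-N4 is the further along.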